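In `CC[C:1](=O)[C@:8]1(C)[CH:3]=[CH:9][CH:4]=[CH:5]1>>CC[C:1](=O)[C@H:3]1[C:8](C)=[CH:5][CH:4]=[CH:9]1`, the ring carbon C8 carries two groups: a methyl group and a propanoyl group, bonded through its carbonyl carbon C1. Next to C8 stand C3 and C5, each bearing one hydrogen. As drawn, from left to right, this step is a [1,5]-sigmatropic shift of an acyl group around a cyclopentadiene ring.

What does the ring of the reactant hold? Its five carbons run C8, C3, C9, C4, C5 and back to C8. C3-C9 and C4-C5 are its two double bonds, joined by the single bond C9-C4. C8 is the one saturated ring carbon, and it bears no hydrogen. Beside C8, C1 bears an ethyl group and the carbonyl oxygen.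

Which bond is given up at the acyl carbon, and which takes its place? C1-C8 breaks and C1-C3 forms, so C1 passes from one ring carbon to its neighbour. The ring stays five-membered on both sides of the arrow.

What becomes of the double bonds of the ring? C3-C9 drops to a single bond, and so does C4-C5. C9-C4 rises to a double bond, and so does C8-C5.

Which parts keep all their bonds? The ethyl group and the carbonyl oxygen stay on C1, and the methyl group stays on C8.

What is new in the product, `CC[C:1](=O)[C@@H:3]1[CH:9]=[CH:4][CH:5]=[C:8]1C`? C3 is now the saturated ring carbon, bearing the propanoyl group and its hydrogen, and the stereocentre of the drawn product stands there. C8 now bears the methyl group as its one substituent and belongs to a ring double bond.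

Counted from the reactant at its lowest located minimum: electronic energies, gas phase, geometries from B3LYP-D3(BJ)/def2-SVP throughout. +2.9 kcal/mol: by so much this step's barrier moves from B3LYP-D3(BJ)/def2-SVP, 26.5 kcal/mol, to ωB97M-V/def2-TZVP, 29.4 kcal/mol. Its class, 136 steps computed alike, has a median of +2.2 kcal/mol for that change, with eight of ten from 0.0 kcal/mol to +3.3 kcal/mol: this step lies inside that span. A next step of this class computed alike: its barrier at B3LYP-D3(BJ)/def2-SVP plus the class's median, give or take 2.2 kcal/mol, is what to expect at ωB97M-V/def2-TZVP: it held in eight of ten or more of these steps. For this step too the sum came within the allowance: 28.7 kcal/mol, 0.7 kcal/mol from its barrier at ωB97M-V/def2-TZVP; taken as it is, the barrier at B3LYP-D3(BJ)/def2-SVP misses that at ωB97M-V/def2-TZVP by 2.9 kcal/mol; this step is one of the 136 steps counted.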